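What stands on the reacting atoms? In `COC(OC)[C@:8](C)([CH2:5][CH:2]=[CH2:4])[CH:1]=[CH2:9]` C8 is a quaternary carbon. It bears a methyl group, a dimethoxymethyl group, the vinyl group made of C1 and C9, and the allyl chain that runs from C5 through C2 to C4. The two ends C4 and C9 are both terminal methylene carbons.

Which bonds must change to reach `COC(OC)/[C:8](C)=[CH:1]/[CH2:9][CH2:4][CH:2]=[CH2:5]`? C4-C9 forms and C5-C8 breaks. C2-C5 and C8-C1 each become a double bond, while C4-C2 and C1-C9 each become a single bond. The reacting atoms close a ring of six atoms at the transition state, in a chair shape.

How high should the climb be? The forecaster reasoned that four groups pressed onto C8 would lift the reactant in energy, and that this load would ease as C8 flattens. It thought that the methyl and acetal groups would also steady the changing C8 at the saddle point. The barrier was therefore expected to lie below that of an unsubstituted hexadiene.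

How far should the product lie below the reactant? The forecaster argued that trading a monosubstituted alkene for a trisubstituted one should stabilise the product. It reasoned that opening up the former quaternary centre would add to the drive.

From where are the energies counted? Throughout, barriers are counted from the reactant at its lowest located minimum; unless something else is named they are given in electronic energy, in the gas phase, at ωB97M-V/def2-TZVP//B3LYP-D3(BJ)/def2-SVP.

On that footing the calculation finds a 36.2 kcal/mol barrier in electronic energy above the reactant at its lowest located minimum at ωB97M-V/def2-TZVP//B3LYP-D3(BJ)/def2-SVP in the gas phase. Against this value, the blind forecast of 29.0 kcal/mol for the barrier in electronic energy above the reactant at its lowest located minimum at ωB97M-V/def2-TZVP//B3LYP-D3(BJ)/def2-SVP in the gas phase was 7.2 kcal/mol too low.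

What do the thermal terms do? With zero-point energy, going from electronic energy to electronic energy with zero-point energy at B3LYP-D3(BJ)/def2-SVP in the gas phase moves the barrier, counted from the reactant at its lowest located minimum, by 0.5 kcal/mol, which counts as about the same. One kind onward, going from electronic energy to enthalpy at B3LYP-D3(BJ)/def2-SVP in the gas phase lowers the barrier, counted from the reactant at its lowest located minimum, by 1.2 kcal/mol. Then comes a 37.0 kcal/mol barrier in free energy (harmonic, 1 atm) above the reactant at its lowest located minimum at ωB97M-V/def2-TZVP//B3LYP-D3(BJ)/def2-SVP in the gas phase.

What is the treatment of low modes after Grimme? Each vibration's entropy is placed between that of a harmonic oscillator and that of a free rotor, closer to the rotor the softer the vibration, while zero-point energy and enthalpy stay harmonic. With it the saddle point stands at a 36.5 kcal/mol barrier in free energy (low modes after Grimme, 1 atm) above the reactant at its lowest located minimum at ωB97M-V/def2-TZVP//B3LYP-D3(BJ)/def2-SVP in the gas phase. At the other standard state the result is a 36.5 kcal/mol barrier in free energy (low modes after Grimme, 1 M) above the reactant at its lowest located minimum at ωB97M-V/def2-TZVP//B3LYP-D3(BJ)/def2-SVP in the gas phase.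

Is there another starting point? Following the path back from the saddle point gives a 34.9 kcal/mol barrier in electronic energy above the minimum at the reactant end of the path at ωB97M-V/def2-TZVP//B3LYP-D3(BJ)/def2-SVP in the gas phase.

What remains is the balance of the two sides. The blind forecast of -8.0 kcal/mol for the reaction energy in electronic energy between the separate, relaxed molecules of the two sides at ωB97M-V/def2-TZVP//B3LYP-D3(BJ)/def2-SVP in the gas phase was 6.0 kcal/mol too low.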